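Watch a hydrogen pass from a metal to a carbon: `c1ccc(COc2ccc3c(c2)[C:7](=[O:1])CCC3)cc1.[MnH:6]<-1<-2(<-[P:4](CC[NH:5]1CC[P:8]2(C)C)(C)C)(<-[C-]#[O+])<-[C-]#[O+]>>[Mn+:6]<-1<-2(<-[C-]#[O+])(<-[P:4](C)(C)CC[NH:5]1CC[P:8]2(C)C)<-[C-]#[O+].c1ccc(COc2ccc3c(c2)[C@H:7]([O-:1])CCC3)cc1`. As the drawing has it, C7-H6 forms while Mn6-H6 breaks. What happens here is the shift of a hydride from a pincer complex of manganese to a carbonyl group, as far as the ion pair. The two drawn molecules lie together as a single complex at the start. What sits on the metal? In the starting complex Mn6 bears two carbon monoxide ligands and an amine pincer with two dimethylphosphino arms. H6 sits on Mn6, and H5 sits on N5. On the ketone side, C7 carries O1 and belongs to a saturated ring fused to a benzene ring, and that benzene ring bears a benzyloxy group. OrbMol v2 (a neural network potential) gave energies and geometries. The complex was taken as a singlet throughout.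

The forecaster had the structures, the type of step, the method and a remark on the start, but no number. The forecaster judged the hydride H6 quite nucleophilic, sitting on a metal made electron-rich by the strongly donating dimethylphosphino arms and the amine, with little crowding from the methyl groups on phosphorus. It reasoned that the ring aryl ketone was somewhat less electrophilic than an aliphatic ketone through conjugation, that the benzyloxy group, meta to the carbonyl, changed this little, and that the ring tether kept the carbonyl accessible. It named H5 on N5 as the key helper and expected a hydrogen bond to O1 throughout, growing stronger as charge built on oxygen. It reasoned that parting a cation from an alkoxide in the gas phase stayed costly and left the metal with an open site, but that the hydrogen bond and close-contact electrostatics recovered most of that cost. It therefore expected a modestly uphill step with a low barrier. It also judged that, with the end lying above the start, the saddle point was somewhat late, with C7-H6 still long and Mn6-H6 stretched.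

Now for what the calculation found. OrbMol v2 was fitted to ωB97M-V/def2-TZVPD; a small network trained at this level on like steps corrected the electronic energies. What does the climb cost? Counting starts at the starting form, in gas-phase electronic energy. The step faces a 10.5 kcal/mol barrier. The start is one located arrangement of the partners, in one conformer, which need not be the lowest. On the barrier the forecaster gave 11.0 kcal/mol, which is 0.5 kcal/mol too high. The end lies 7.0 kcal/mol above the start, which leaves a barrier of 3.5 kcal/mol for the way back. The forecast of 5.0 kcal/mol for the end minus the start ended up 2.0 kcal/mol too low.

How far has the hydrogen travelled? C7-H6 is 1.60 Å at the saddle point. The forecast of 1.55 Å for C7-H6 in the transition structure proved 0.05 Å too short. Mn6-H6 is 1.74 Å at the transition state. For Mn6-H6 at the saddle the forecast came to 1.78 Å, 0.04 Å too long. Where is H5 by then? O1···H5 is 1.71 Å in the transition state, and N5-H5 comes to 1.04 Å in the transition state. At the transition state O1-C7 measures 1.26 Å, and the angle Mn6-H6-C7 is 153° at the transition state. At the transition state Mn6-N5 stands at 2.13 Å, while Mn6-P4 reads 2.25 Å in the transition state. Mn6-P8 is 2.27 Å in the transition state. No bond lengths are given for the start and the end, as too few were checked.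

What holds the partners together afterwards? At the end H5 is still on N5 and holds O1, and the two ions lie together as a pair. The drawing omits it, but at the end H6 is still held by Mn6 as well. Keep one caution in mind as you read the energies. The electronic energies contain no zero-point energy, and a hydrogen moves in this step. The other steps of the cycle were not calculated.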